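Which groups sit on or next to the reacting atoms? The structures as drawn settle that: `COC(=O)Oc1ccccc1[C:2]1=[CH:9][C:5](=[O:4])[C:6](=[O:8])[O:1]1>>COC(=O)Oc1ccccc1[C:2]([CH:9]=[C:5]=[O:4])=[O:1].[C-:6]#[O+:8]`. The step drawn here, read from left to right, is a loss of carbon monoxide from a furan-2,3-dione to an alpha-oxoketene.

What does the reactant carry? Its heterocycle has five ring atoms: O1, C2, C9, C5 and C6. C2 is bonded to O1, holds a double bond to C9 and bears a benzene ring. C9 bears one hydrogen and is bonded to C5. C5 bears O4 as a ketone carbonyl. C6 stands between C5 and O1 and bears O8 as a second carbonyl, and O1 and C6 are the linked atoms of a cyclic ester. On the benzene ring, a methyl carbonate group stands on the carbon next to the one that holds C2. That group has no bond on the list of changes.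

Which bonds are cut? Two bonds break, O1-C6 and C6-C5. Both belong to C6, and both lie in the heterocycle, which opens. No new bond joins two atoms that were apart in the reactant.

What happens to the bonds that remain? O1-C2 rises to a double bond. C9-C2 drops to a single bond. C5-C9 rises to a double bond. C5-O4 is drawn double on both sides of the arrow.

What comes out? C6 and O8 leave as carbon monoxide, drawn with a triple bond, a negative formal charge on C6 and a positive one on O8. The open-chain product is new in two places: C2 is now a ketone carbon between the benzene ring and C9, and C9, still bearing its hydrogen, starts the ketene unit that ends in C5 and O4.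

Barriers from the reactant at its lowest located minimum, in electronic energy, in the gas phase, on geometries optimised at B3LYP-D3(BJ)/def2-SVP. This step's barrier reads 29.8 kcal/mol at M06-2X/def2-TZVP and 28.6 kcal/mol at ωB97M-V/def2-TZVP, a move by -1.2 kcal/mol. For that change the class's median is -1.0 kcal/mol over 219 steps computed alike; eight of ten lie between -1.5 kcal/mol and -0.4 kcal/mol; this step lies inside that span. The barrier at M06-2X/def2-TZVP with the class's median added came within 0.6 kcal/mol of the barrier at ωB97M-V/def2-TZVP in eight of ten or more of these steps: allow for as much on a next step of the class. Held against this step: the sum, 28.8 kcal/mol, lies 0.2 kcal/mol from the barrier at ωB97M-V/def2-TZVP, 28.6 kcal/mol: inside the allowance.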